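The phenyl member is the reaction `O=c1o[cH:6][c:2](-c2ccccc2)[cH:8][cH:3]1.Br[C:5]#[CH:7]>>O=C1O[C@H:6]2[C:2](c3ccccc3)=[CH:8][C@@H:3]1[CH:7]=[C:5]2Br`. One partner, `O=c1[cH:3][cH:8][c:2](-c2ccccc2)[cH:6]o1`, is a lactone with six ring atoms, and the other is the bromoalkyne `[CH:7]#[C:5]Br`. The reacting carbons are C3 and C6 of the ring and C7 and C5 of the alkyne. C3 stands next to the carbonyl carbon and bears a hydrogen, and C6 stands next to the ring oxygen and also bears a hydrogen. On the alkyne, C5 carries the bromine and C7 a hydrogen. C3-C7 and C6-C5 form in the same step. In the drawn product, C8-C2 rises to a double bond, while C3-C8 and C2-C6 drop to single bonds and C7-C5 drops from a triple to a double bond.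

The methyl member starts from `C[c:2]1[cH:8][cH:3]c(=O)o[cH:6]1`, with a methyl group in place of phenyl on C2. C2 forms no new bond. It stands next to C6, and C8 lies between it and C3.

The forecaster reasoned that a group on C2 would be remote from the forming bonds. The forecaster argued that methyl and phenyl would both act as mild donors. The forecaster expected neither a large gain nor a large loss of conjugation for the phenyl group along the path. The bromoalkyne was thought to reward neither donor nor acceptor character. The forecaster reasoned that the greater polarizability of phenyl should pull its barrier down by a small amount. The forecaster concluded that the two barriers would be effectively the same, with the phenyl member marginally lower.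

Energies are given in electronic energy at ωB97M-V/def2-TZVP//B3LYP-D3(BJ)/def2-SVP in the gas phase, unless something else is named, and a barrier is counted from the separated molecules. As for the two barriers, the blind forecast that the two barriers would come out about the same does not hold: the barrier in electronic energy above the separated molecules at ωB97M-V/def2-TZVP//B3LYP-D3(BJ)/def2-SVP in the gas phase for the methyl member, 22.3 kcal/mol, is higher than that for the phenyl member, 21.0 kcal/mol. The blind forecast of 0.6 kcal/mol for the gap between the two barriers in electronic energy above the separated molecules at ωB97M-V/def2-TZVP//B3LYP-D3(BJ)/def2-SVP in the gas phase came out 0.7 kcal/mol too small. In the calculation, the barrier in electronic energy above the separated molecules at ωB97M-V/def2-TZVP//B3LYP-D3(BJ)/def2-SVP in the gas phase of the phenyl member lies 1.3 kcal/mol below that of the methyl member.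

The transition states come next. The bond orders are of Wiberg's kind, in the IAO basis and the charges are IAO charges, at B3LYP-D3(BJ)/def2-SVP. Along the path, the transition state is early in both members. Turning to the forming bonds of the methyl member, at the transition state of the methyl member, C6-C5 and C3-C7 are about equally far along. Setting the members side by side, the two members are about the same in the mean share of their change in bond order that the two forming bonds have made, the charge on C3, the charge on C6, the charge on C7, the charge on C5 and the synchronicity, all at the transition state. At the end of the step, the reaction energy in electronic energy between the separate, relaxed molecules of the two sides at ωB97M-V/def2-TZVP//B3LYP-D3(BJ)/def2-SVP in the gas phase for the methyl member, -46.8 kcal/mol, and that for the phenyl member, -46.9 kcal/mol, are about the same. The level used for the geometries gives a second view of the barriers: the barrier in electronic energy above the separated molecules at B3LYP-D3(BJ)/def2-SVP in the gas phase for the methyl member, 17.9 kcal/mol, is higher than that for the phenyl member, 16.6 kcal/mol.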